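`N#Cc1cccc([C:5](=[CH2:6])[N-:7][N+:1]#[C:9]c2ccccc2)c1`

On the left of this reaction a plain phenyl ring sits on C9, and a benzene ring carrying a cyano group at its meta position sits on C5, which is also joined to the methylene carbon C6 by a double bond: `N#Cc1cccc([C:5](=[CH2:6])[N-:7][N+:1]#[C:9]c2ccccc2)c1>>N#Cc1cccc([C:5]2=[N:7][N:1]=[C:9](c3ccccc3)[CH2:6]2)c1`. The step drawn here, read from left to right, is a 1,5-electrocyclisation of an N-vinyl nitrile imine. The reacting atoms form an open chain of five, running C6, C5, N7, N1, C9. C6 is the methylene end and carries two hydrogens. C5 carries the cyano-bearing ring and no hydrogen. N7 stands between C5 and N1, holds the formal negative charge and carries no hydrogen. N1 holds the formal positive charge and is bonded to N7 and C9 alone. C9, at the other end of the chain, is triple-bonded to N1 and carries the phenyl ring. The two formal charges cancel, and the reactant as a whole is neutral. One bond forms, C9-C6, and it joins the two ends of the chain. No bond breaks. N7-C5, drawn single on the left, rises to a double bond. C5-C6 drops to a single bond. C9-N1, drawn triple on the left, is drawn double on the right. The nitrogen-nitrogen bond is drawn single on both sides, and the cyano group and both benzene rings are drawn unchanged. The product holds a new five-membered ring with two adjacent nitrogens and carries no formal charges. In that ring C6 is a methylene bridging C5 and C9, each of which keeps its own benzene ring. The geometries come from B3LYP-D3(BJ)/def2-SVP; the barriers, electronic energies in the gas phase, count from the reactant at its lowest located minimum. 18.4 kcal/mol at B3LYP/def2-SVP, 16.5 kcal/mol at B3LYP-D3(BJ)/def2-SVP: this step's barrier moves by -1.9 kcal/mol between the two. Eight of ten of the 100 steps of its class computed alike show a move between -2.0 kcal/mol and -0.7 kcal/mol, with a median of -1.5 kcal/mol: this step lies inside that span. For a next step of this class computed alike: add the class's median to the barrier at B3LYP/def2-SVP and allow for 0.8 kcal/mol: in eight of ten or more of these steps the sum lay that near the barrier at B3LYP-D3(BJ)/def2-SVP. On this step itself 18.4 kcal/mol with the median added gives 16.9 kcal/mol, 0.4 kcal/mol from the 16.5 kcal/mol at B3LYP-D3(BJ)/def2-SVP: within that allowance; with nothing added the two barriers lie 1.9 kcal/mol apart; this step is one of the 100 steps counted.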